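Problem. An ethyl group changes its place of attachment from nitrogen to the neighbouring oxygen in `CC(C)[N@@H+:6]([O-:9])[CH2:8]C>>CC(C)[NH:6][O:9][CH2:8]C`. How high is the barrier, and how long are the two changing bonds, C8-O9 and C8-N6, at the transition state? For the convention: unless something else is named, an energy here is an electronic energy at B3LYP-D3/TZVP in the gas phase, and a barrier is counted from the reactant as the data set optimised it on its own. Bond orders and charges are ours, at B3LYP-D3(BJ)/def2-SVP on the geometries of the RGD1 data set; the energies are that set's own, at B3LYP-D3/TZVP; the set assigned the saddle point to this reaction with a trained classifier, and it reports no path followed from it at a DFT level.

Solution. Read the drawn structures to begin with. In the reactant `C[CH2:8][N@H+:6]([O-:9])C(C)C`, N6 bears a hydrogen, an isopropyl group, the ethyl group through C8, and O9. The nitrogen is drawn with a formal positive charge and the oxygen with a formal negative charge. In the product `C[CH2:8][O:9][NH:6]C(C)C`, both formal charges are gone, and the ethyl carbon sits on oxygen. Two bonds change between the two drawings: C8-O9 forms and C8-N6 breaks. The nitrogen-oxygen bond is drawn single on both sides. N6 and O9 are direct neighbours, so the reacting atoms N6, C8 and O9 make a ring of three atoms at the saddle point.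

What would one guess for the height of the barrier from the structures alone? The forecaster reasoned that the migrating carbon would have to bond partly to both heteroatoms with a single available orbital. It reasoned that this primary carbon has no aryl or vinyl neighbour that could steady any charge or radical character on it, and it thought that this argued for a hard step. Against that, the forecaster argued that a charge-separated reactant giving a neutral product with a strong carbon-oxygen bond should release a lot of energy, and it expected this to bring the barrier down. The forecaster weighed the two arguments and guessed a figure in between.

For this shift the calculation gives a barrier of 60.8 kcal/mol in electronic energy at B3LYP-D3/TZVP in the gas phase (above the reactant as the data set optimised it on its own). On the barrier: the blind forecast of 33.0 kcal/mol for the barrier in electronic energy at B3LYP-D3/TZVP in the gas phase (above the reactant as the data set optimised it on its own) came out 27.8 kcal/mol too low. The energy balance between the two sides is what the second argument leaned on, and here the calculation gives a -10.9 kcal/mol reaction energy in electronic energy at B3LYP-D3/TZVP in the gas phase (between the molecules of the two sides, each as the data set optimised it on its own). For the way back the calculation gives a reverse barrier in electronic energy at B3LYP-D3/TZVP in the gas phase (above the product as the data set optimised it on its own) that comes to 71.7 kcal/mol.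

Next, what does the three-atom ring look like? The forecaster expected both partial bonds to the migrating carbon to be long and about equally stretched. It guessed that the breaking bond to nitrogen would be the slightly shorter of the two, and it reasoned so from the usual single-bond lengths and from the energy release that it assumed.

At the saddle point the calculation gives 1.94 Å for C8-O9 and 1.84 Å for C8-N6 at the transition state. On the forming bond: the forecast of 2.10 Å for C8-O9 came out 0.16 Å too long. On the breaking bond: the forecast of 2.05 Å for C8-N6 came out 0.21 Å too long.

How much bonding does C8 keep to each neighbour in that ring? A word on the quantities: the charges are IAO charges and the bond orders are of Wiberg's kind, in the IAO basis, at B3LYP-D3(BJ)/def2-SVP on the data set's geometries. The calculation gives C8-O9 with a bond order of 0.38 at the transition state and C8-N6 with a bond order of 0.47. On the share of each change: C8-O9 stands at 36% of its change in bond order, and C8-N6 stands at 49% of its change in bond order. On where the saddle point stands between the two sides: the transition state is central. The charges tell where the electrons sit in the ring, and the calculation gives O9 with a charge of -0.60 e at the transition state, N6 with a charge of -0.10 e and C8 with a charge of 0.01 e.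

In short: a barrier of 60.8 kcal/mol in electronic energy at B3LYP-D3/TZVP in the gas phase (above the reactant as the data set optimised it on its own); C8-O9 at 1.94 Å and C8-N6 at 1.84 Å at the transition state.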